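`COC[C:3](=[C:10]=[O:8])[C:5](C)=[O:4].C[C:2]#[CH:1]>>COC[c:3]1[c:10](=[O:8])[cH:1][c:2](C)[o:4][c:5]1C`

`COC[C:3](=[C:10]=[O:8])[C:5](C)=[O:4].CO[C:2]#[CH:1]>>COC[c:3]1[c:10](=[O:8])[cH:1][c:2](OC)[o:4][c:5]1C`

The two reactions drawn here belong to one class: read from left to right, each is a [4+2] cycloaddition of an alpha-oxoketene with an alkyne to a 4H-pyran-4-one.

One thing separates the two: the group on C2 of the alkyne, a methyl group in the methyl member and a methoxy group in the methoxy member. The alpha-oxoketene is the same molecule in both. C3 is double-bonded to C10, and C10 to O8, which makes up the ketene unit; C3 also carries a methoxymethyl group and the acetyl carbon C5, whose carbonyl oxygen is O4. The alkyne is terminal, with a hydrogen on C1. In both members two bonds form, O4-C2 and C10-C1, and no bond breaks in the drawing. O4-C5 and C3-C10 each drop to a single bond, C5-C3 rises to a double bond, and the C2-C1 triple bond drops to a double bond. The varied group sits directly on a reacting atom: C2 is one end of the new O4-C2 bond. C1, the other alkyne carbon, is one end of the new C10-C1 bond and keeps its hydrogen. The products are six-membered rings. Each ring runs C3, C10, C1, C2, O4, C5, with O8 as the carbonyl oxygen on C10, the methoxymethyl group on C3, a methyl group on C5, and the methyl or methoxy group on C2.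

The two barriers have one kind of zero: the separated molecules; the numbers compared are electronic energies in the gas phase; no lower barrier is named where the two lie within 1.0 kcal/mol; the geometries come from B3LYP-D3(BJ)/def2-SVP for both levels.

The methyl member's barrier stands at 13.4 kcal/mol and the methoxy member's at 4.3 kcal/mol at B3LYP-D3(BJ)/def2-SVP: the methoxy member has the lower one, by 9.1 kcal/mol.

At ωB97M-V/def2-TZVP the barrier is 20.3 kcal/mol for the methyl member and 10.7 kcal/mol for the methoxy member; the gap is 9.6 kcal/mol, and the lower barrier is the methoxy member's.

Between B3LYP-D3(BJ)/def2-SVP and ωB97M-V/def2-TZVP the two barriers move by +6.9 kcal/mol (the methyl member) and +6.4 kcal/mol (the methoxy member); the gap between the two, counted as the methoxy member's barrier less the methyl member's, changes from -9.1 kcal/mol to -9.6 kcal/mol, by 0.5 kcal/mol.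

Among 299 counted pairs that 216 reactions of the class form, a barrier's move has a median size of 7.6 kcal/mol, a gap's move one of 0.5 kcal/mol, and eight of ten gaps move by no more than 0.9 kcal/mol; among the 196 pairs with a called gap at B3LYP-D3(BJ)/def2-SVP the order is the same at ωB97M-V/def2-TZVP for 168, the other way round for none and too close to call for 28; the count holds this pair too.

As for a further pair of this class, the gap at ωB97M-V/def2-TZVP is estimated as the gap at B3LYP-D3(BJ)/def2-SVP, plus or minus 0.9 kcal/mol in eight cases of ten; a single barrier is another matter: its median move, 7.6 kcal/mol, is at least twice the gap's, 0.5 kcal/mol; these numbers are on the change of level alone, not on how true either level is.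

For this pair the gap's move is 0.5 kcal/mol: within the 0.9 kcal/mol of eight in ten; the order of the two holds, with the methoxy member the lower at B3LYP-D3(BJ)/def2-SVP as at ωB97M-V/def2-TZVP.

How often such an estimate holds was counted on some computed cases of the class; for further cases it may hold less often.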